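The bonds to make and break carry the labels of `C=[C:1](/[N:6]=[CH:2]/N)[O:4]C>>C=[C:1]=[N:6][CH:2](N)[O:4]C`: C2-O4 must form and C1-O4 must break. What is called its class here: steps of two public data sets, computed anew, whose bonds form, break and change in order between the same elements and in the same pattern as this one's.

The reactant is an open chain with no ring as drawn. C1 carries three groups: a methylene end joined to it by a carbon-carbon double bond, the methoxy group bound through O4, and N6 bound by a single bond. N6 has two neighbours, C1 and C2, and its bond to C2 is drawn double. C2 bears one hydrogen and an amino group. The stretch from N6 through C2 to the amino nitrogen is a formamidine unit, substituted on N6 by the alkenyl carbon C1. As drawn, C1 and the amino group stand on opposite sides of the double bond between N6 and C2.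

In this step the methoxy group changes its carbon, with O4 keeping its methyl group. C1-O4 breaks and C2-O4 forms, while C2-N6 drops to a single bond and C1-N6 rises to a double bond. No hydrogen changes its atom, and the methylene end and the amino group stay where they are bound. At the saddle point C1, N6, C2 and O4 form a ring of four atoms.

The product is a ketenimine and a neutral isomer of the reactant, with no formal charge on any atom as drawn. C1 now bears the methylene end and N6, each by a double bond. C2 is now a saturated carbon bearing hydrogen, the amino group, the methoxy group and N6.

Gas phase, electronic energies, barriers from the minimum at the reactant end of the path; the geometries come from B3LYP-D3(BJ)/def2-SVP. The barrier of this step: 64.3 kcal/mol at M06-2X/def2-TZVP; 60.4 kcal/mol at ωB97M-V/def2-TZVP; the move, -3.9 kcal/mol. The 72 steps of its class computed alike show -3.7 kcal/mol in the median for that change, eight of ten between -4.5 kcal/mol and -2.5 kcal/mol: this step lies inside that span. The barrier at M06-2X/def2-TZVP with the class's median added came within 1.2 kcal/mol of the barrier at ωB97M-V/def2-TZVP in eight of ten or more of these steps: allow for as much on a next step of the class. For this step too the sum came within the allowance: 60.6 kcal/mol, 0.2 kcal/mol from its barrier at ωB97M-V/def2-TZVP; without the median added the miss is 3.9 kcal/mol; this step is itself among the 72 steps counted.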